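Which bonds have to be made and broken in `CC(=O)[CH:7]=[N+:9]=[N-:6].CCC[C:2](C)=[CH2:8]>>CCC[C@:2]1(C)[C@H:7](C(C)=O)[N:9]=[N:6][CH2:8]1`? C7-C2 and N6-C8 form, and the drawing shows no bond breaking outright. C7-N9 drops to a single bond. C2-C8 drops to a single bond. N9-N6 is drawn as a double bond on both sides. The step drawn here, read from left to right, is a 1,3-dipolar cycloaddition of a diazo compound to an alkene.

What joins to what? C7 carries a hydrogen and the acetyl group, and N9 stands between it and N6, the end nitrogen. C2 carries a methyl group and a propyl chain, and C8 is the methylene end of the alkene. N6 meets C8 while C7 meets C2, so the product holds a ring of five atoms: C7, N9, N6, C8 and C2.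

Where was the geometry found? The saddle point and the minima on both sides were optimised at B3LYP-D3(BJ)/def2-SVP, and every other level here is a single point on those structures. At the saddle point the reacting atoms form a ring of five atoms, and the carbonyl group on C7 is s-trans, with its oxygen on the side of its bond to C7 away from the double bond C7-N9.

What does each of the other levels do to the barrier, and by how much? Unless something else is named, barriers are counted from the separated molecules and given in electronic energy, in the gas phase, at B3LYP-D3(BJ)/def2-SVP. Two of the levels share a functional and differ in basis set. With the first of these basis sets, in electronic energy in the gas phase, the change from B3LYP-D3(BJ)/def2-SVP to M06-2X/6-311+G(d,p)//B3LYP-D3(BJ)/def2-SVP raises the barrier, counted from the separated molecules, by 3.6 kcal/mol. With the second, in electronic energy in the gas phase, the change from B3LYP-D3(BJ)/def2-SVP to M06-2X/def2-TZVP//B3LYP-D3(BJ)/def2-SVP raises the barrier, counted from the separated molecules, by 6.4 kcal/mol. The remaining two levels pair that second basis set with a functional of their own. For one of the pair, in electronic energy in the gas phase, the change from B3LYP-D3(BJ)/def2-SVP to PBE0-D3(BJ)/def2-TZVP//B3LYP-D3(BJ)/def2-SVP raises the barrier, counted from the separated molecules, by 2.1 kcal/mol. For the other, in electronic energy in the gas phase, the change from B3LYP-D3(BJ)/def2-SVP to ωB97X-D/def2-TZVP//B3LYP-D3(BJ)/def2-SVP raises the barrier, counted from the separated molecules, by 6.6 kcal/mol.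

How high is the barrier itself at each level? Keeping the structures of the saddle point and of the minima on both sides as B3LYP-D3(BJ)/def2-SVP gave them, the barrier in electronic energy above the separated molecules in the gas phase is 17.4 kcal/mol at B3LYP-D3(BJ)/def2-SVP, 21.0 kcal/mol at M06-2X/6-311+G(d,p), 23.8 kcal/mol at M06-2X/def2-TZVP, 19.5 kcal/mol at PBE0-D3(BJ)/def2-TZVP and 24.0 kcal/mol at ωB97X-D/def2-TZVP.

And the reaction energy between the two sides, level by level in the same order? The optimisation's own level gives a reaction energy of -24.5 kcal/mol at B3LYP-D3(BJ)/def2-SVP in the gas phase, in electronic energy, between the separate, relaxed molecules of the two sides. Next comes a reaction energy of -30.1 kcal/mol at M06-2X/6-311+G(d,p)//B3LYP-D3(BJ)/def2-SVP in the gas phase, in electronic energy, between the separate, relaxed molecules of the two sides. After that comes a reaction energy of -26.3 kcal/mol at M06-2X/def2-TZVP//B3LYP-D3(BJ)/def2-SVP in the gas phase, in electronic energy, between the separate, relaxed molecules of the two sides. Then comes a reaction energy of -28.2 kcal/mol at PBE0-D3(BJ)/def2-TZVP//B3LYP-D3(BJ)/def2-SVP in the gas phase, in electronic energy, between the separate, relaxed molecules of the two sides, and the series closes with a reaction energy of -27.0 kcal/mol at ωB97X-D/def2-TZVP//B3LYP-D3(BJ)/def2-SVP in the gas phase, in electronic energy, between the separate, relaxed molecules of the two sides.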